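What sits at the reacting atoms? On one side you have the alcohol `[CH3:4][OH:5]`: its carbon C4 bears H4 and O5, and O5 bears H5. On the other side you have `CC(C)([CH:7]=[O:8])OC(F)(F)F`: C7 is a carbonyl carbon, double-bonded to O8 and joined to a quaternary carbon that bears two methyl groups and a trifluoromethoxy group. Now write the whole step out, with the reacting atoms labelled: `[CH3:4][OH:5].CC(C)(OC(F)(F)F)[CH:7]=[O:8]>>[CH2:4]=[O:5].CC(C)(OC(F)(F)F)[CH2:7][OH:8]`.

The step drawn here, read from left to right, is an uncatalysed transfer of two hydrogens from an alcohol to a carbonyl group.

Read the bonds off the drawing. Two bonds form, H4-C7 and H5-O8. Two bonds break, H4-C4 and O5-H5. On the drawn structures, C4-O5 rises to a double bond and C7-O8 drops to a single bond.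

What should you anticipate from these structures alone? The forecaster reasoned that the transfer would be costly with no metal present to polarise the carbonyl group. It expected the trifluoromethoxy group to pull density from C7 and to make C7 a better acceptor for H4. It expected C4 to be a weak hydride donor, which should keep the cost up. The forecaster pictured H5 already close to O8 in the complex. It reasoned that H5-O8 would change before H4-C7 because H4 would have to travel from C4 with no prior contact. The forecaster thought the step would release energy, and it concluded that the transition state would be central. It pictured the path running in one stage.

Now follow the path. The level is B3LYP-D3(BJ)/def2-SVP in the gas phase and the energies are given in electronic energy, unless something else is named; a barrier is counted from the complex of the two partners. Bond orders are Wiberg bond orders in the IAO basis and charges are IAO charges.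

Keep your eye on H4 and H5: 27% into the stretch of the path in which the bonds change, the electronic energy at B3LYP-D3(BJ)/def2-SVP in the gas phase stands at 14.3 kcal/mol above the complex of the two partners; H4-C7 is 1.70 Å long (bond order 0.11), H5-O8 is 1.52 Å long (0.14), H4-C4 is 1.12 Å long (0.83), O5-H5 is 0.98 Å long (0.73).

Where does the transition state lie? The transition state lies at 51% of the stretch of the path in which the bonds change. The blind forecast that the transition state would be central holds: judged by how far the bond changes have come at the transition state, 51% on average (under 40% early, over 60% late), the transition state is central; the per cent of the stretch says where it lies on the way, which is another measure.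

Look at the four bonds there. H4-C7, H5-O8, H4-C4 and O5-H5 are about equally far along at the transition state. As for the sequence of H5-O8 and H4-C7, the blind forecast that H5-O8 would change before H4-C7 along the path stays open: the calculation does not settle it. The forecast that the path would run in one stage holds: the path runs in one stage.

How high is that saddle point? The calculation finds a 32.6 kcal/mol barrier in electronic energy above the complex of the two partners at ωB97M-V/def2-TZVP//B3LYP-D3(BJ)/def2-SVP in the gas phase. The path itself carries a 27.5 kcal/mol barrier in electronic energy above the complex of the two partners at B3LYP-D3(BJ)/def2-SVP in the gas phase. The blind forecast of 40.0 kcal/mol for the barrier in electronic energy above the complex of the two partners at B3LYP-D3(BJ)/def2-SVP in the gas phase came out 12.5 kcal/mol too high.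

Now look again at H4-C7 and H5-O8: 74% into the stretch of the path in which the bonds change, the electronic energy at B3LYP-D3(BJ)/def2-SVP in the gas phase stands at 16.1 kcal/mol above the complex of the two partners; H4-C7 is 1.12 Å long (bond order 0.81), H5-O8 is 0.99 Å long (0.72), H4-C4 is 1.68 Å long (0.12), O5-H5 is 1.51 Å long (0.15).

At 74% of that stretch the path is not yet at its end: the energy there lies 14.1 kcal/mol above the minimum at the product end of the path. The calculation gives a reaction energy of 2.0 kcal/mol in electronic energy between the minima at the two ends of the path at B3LYP-D3(BJ)/def2-SVP in the gas phase.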